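What is the barrier of the step `COC(=O)[C@@:1](C1CC1)([C:2](=[O:5])[O-:3])[N+:8](=O)[O-]>>COC(=O)[C:1](C1CC1)=[N+:8]([O-])[O-].[C:2](=[O:5])=[O:3]`, and which numbers can stand for it?

C2-C1 is the one bond that breaks, and no new bond forms as drawn. O3-C2 rises to a double bond, C1-N8 rises to a double bond, and the double bond from N8 to one of its oxygens drops to a single bond. On the left, C1 carries the ester group, the cyclopropyl group, N8 and the carboxylate carbon C2, and O3 bears a formal negative charge. On the right, C2, O3 and O5 stand as carbon dioxide, and C1 has three neighbours, with N8 carrying two oxygens that each bear a formal negative charge. The step drawn here, read from left to right, is a loss of carbon dioxide from a nitroacetate anion. The transition state is s-trans: the non-reacting carbonyl group on C1 has its oxygen on the side of its bond to C1 away from the forming double bond C1-N8.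

Three things are open. How high does the saddle point stand above the reactant? How does that height change from one kind of energy to the next? From which point does the count begin?

Unless something else is named, an energy here is an electronic energy at ωB97M-V/def2-TZVP on geometries from B3LYP-D3(BJ)/ma-def2-SVP (with p functions on hydrogen) in a conductor-like polarizable continuum model of water and a barrier is counted from the reactant at its lowest located minimum; the geometries were optimised in that medium too. The calculation gives the step a barrier of 13.6 kcal/mol in electronic energy above the reactant at its lowest located minimum at ωB97M-V/def2-TZVP//B3LYP-D3(BJ)/ma-def2-SVP (with p functions on hydrogen) in a conductor-like polarizable continuum model of water. The bare electronic energy is the starting figure, and each further kind of energy takes its place in turn.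

Zero-point energy is the vibrational energy that a molecule keeps even in its lowest vibrational state. With that term included, the step has a barrier of 12.1 kcal/mol in electronic energy with zero-point energy above the reactant at its lowest located minimum at ωB97M-V/def2-TZVP//B3LYP-D3(BJ)/ma-def2-SVP (with p functions on hydrogen) in a conductor-like polarizable continuum model of water. Next comes enthalpy, and the calculation puts the step at a barrier of 12.2 kcal/mol in enthalpy above the reactant at its lowest located minimum at ωB97M-V/def2-TZVP//B3LYP-D3(BJ)/ma-def2-SVP (with p functions on hydrogen) in a conductor-like polarizable continuum model of water. Free energy comes next, and the step then has a barrier of 11.2 kcal/mol in free energy (harmonic, 1 atm) above the reactant at its lowest located minimum at ωB97M-V/def2-TZVP//B3LYP-D3(BJ)/ma-def2-SVP (with p functions on hydrogen) in a conductor-like polarizable continuum model of water. Treating the low modes differently brings a barrier of 11.6 kcal/mol in free energy (low modes after Grimme, 1 atm) above the reactant at its lowest located minimum at ωB97M-V/def2-TZVP//B3LYP-D3(BJ)/ma-def2-SVP (with p functions on hydrogen) in a conductor-like polarizable continuum model of water.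

The last variable is the standard state. Moving to the molar standard state, the harmonic treatment yields a barrier of 11.2 kcal/mol in free energy (harmonic, 1 M) above the reactant at its lowest located minimum at ωB97M-V/def2-TZVP//B3LYP-D3(BJ)/ma-def2-SVP (with p functions on hydrogen) in a conductor-like polarizable continuum model of water. The low-mode treatment on that same standard state yields a barrier of 11.6 kcal/mol in free energy (low modes after Grimme, 1 M) above the reactant at its lowest located minimum at ωB97M-V/def2-TZVP//B3LYP-D3(BJ)/ma-def2-SVP (with p functions on hydrogen) in a conductor-like polarizable continuum model of water. Read as a shift, the barrier, counted from the reactant at its lowest located minimum, falls by 2.0 kcal/mol when free energy (low modes after Grimme, 1 M) takes the place of electronic energy at B3LYP-D3(BJ)/ma-def2-SVP (with p functions on hydrogen) in a conductor-like polarizable continuum model of water.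

Where does the count start? So far every figure runs from the reactant at its lowest located minimum. The minimum at the reactant end of the path is a starting point of its own. There the step has a barrier of 13.6 kcal/mol in electronic energy above the minimum at the reactant end of the path at ωB97M-V/def2-TZVP//B3LYP-D3(BJ)/ma-def2-SVP (with p functions on hydrogen) in a conductor-like polarizable continuum model of water.

Where does the step lead? The path ends with a 2.1 kcal/mol reaction energy in electronic energy between the minima at the two ends of the path at ωB97M-V/def2-TZVP//B3LYP-D3(BJ)/ma-def2-SVP (with p functions on hydrogen) in a conductor-like polarizable continuum model of water. The step also shows a -0.4 kcal/mol reaction energy in electronic energy between the minima at the two ends of the path at B3LYP-D3(BJ)/ma-def2-SVP (with p functions on hydrogen) in a conductor-like polarizable continuum model of water.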